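`C=C/[CH:8]=[N+:2](\C)[CH2-:4].CO[CH:5]=[CH2:7]>>C=C[C@H:8]1[N:2](C)[CH2:4][CH2:7][C@H:5]1OC`

`C=C/[CH:8]=[N+:2](\C)[CH2-:4].N#CC[CH:5]=[CH2:7]>>C=C[C@@H:8]1[N:2](C)[CH2:4][CH2:7][C@@H:5]1CC#N`

The pair shown is made of two reactions of a single class: from left to right as drawn, a 1,3-dipolar cycloaddition of an azomethine ylide to an alkene each time.

Same in both: the left-hand side holds one azomethine ylide, with C8, N2 and C4 in a row, a plus charge drawn on N2 and a minus charge on C4, plus an alkene whose double bond joins C5 and C7. The right-hand side is a single molecule each time, built on a five-membered ring of N2, C4, C7, C5 and C8. Note for later: two bonds form, C8-C5 and C4-C7. Nothing breaks outright. C8-N2 drops to a single bond, C5-C7 drops to a single bond, and the formal charges on N2 and C4 are gone.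

The alkene is the one partner that differs. In the methoxy member, the group on C5 is methoxy, attached through its oxygen. In the cyanomethyl member, the group on C5 is cyanomethyl, attached through its methylene carbon, with the cyano group on that methylene, one atom away from C5. Either group stands directly on an atom whose bonds change. On the left-hand side, C5 is an end of the double bond to C7; on the right-hand side, C5 is a ring atom bonded to both C7 and C8.

The four numbers rest on the structures optimised in the gas phase; the level B3LYP-D3(BJ)/def2-SVP and electronic energy are common to the four reaction energies; lower means more negative or less positive, and a lower member is named only where the two differ by more than 1.0 kcal/mol; both reaction energies are defined alike: the difference between the separate, relaxed molecules of the two sides, with the left-hand side subtracted.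

Taken in the gas phase, the reaction energy is -56.1 kcal/mol in the methoxy member's case and -62.1 kcal/mol in the cyanomethyl member's: the cyanomethyl member is lower in reaction energy by 6.0 kcal/mol.

For the reaction energy in a conductor-like polarizable continuum model of toluene the calculation returns -54.0 kcal/mol for the methoxy member and -60.0 kcal/mol for the cyanomethyl member: a difference of 6.0 kcal/mol, and the cyanomethyl member lies lower.

The difference, the cyanomethyl member's reaction energy less the methoxy member's, is itself a reaction energy: that of a formal exchange, the cyanomethyl member's reaction run forwards and the methoxy member's run backwards.

From the gas phase to the conductor-like model of toluene, +2.1 kcal/mol is the shift of the methoxy member's reaction energy and +2.1 kcal/mol that of the cyanomethyl member's: the difference stays at -6.0 kcal/mol, the same to the tenth.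

Within the class (381 counted pairs from 354 reactions), signs aside, the median is 2.3 kcal/mol for a reaction energy's shift and 0.3 kcal/mol for a difference's change, and 0.5 kcal/mol bounds the change in eight pairs out of ten; of 298 pairs with a lower member in the gas phase, that member is still the lower in the conductor-like model of toluene in 288, the other one in none, and the call is too close in 10; this pair is part of that count.

On a further pair from this class, the difference in the gas phase serves as the estimate in the conductor-like model of toluene, to within 0.5 kcal/mol eight times out of ten; the lower member stays the lower in 288 of 298 pairs that can be ranked; the 0.3 kcal/mol of a difference compares with 2.3 kcal/mol for a reaction energy on its own: at least double; the counts compare one setting with the other and give no verdict on the continuum model.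

The rule holds exactly here: the difference is the same to the tenth at both settings; and the cyanomethyl member keeps the lower reaction energy from the gas phase to the conductor-like model of toluene.

How often such an estimate holds was counted on some computed cases of the class; for further cases it may hold less often.

The gas-phase reaction energies are better taken from ωB97M-V/def2-TZVP, which on the same geometries gives -64.8 kcal/mol for the methoxy member and -70.7 kcal/mol for the cyanomethyl member.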